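`F[C:2]1=[CH:3][CH:8]=[CH:5][C@H:7]1[SiH3:1]>>F[C@:2]1([SiH3:1])[CH:3]=[CH:8][CH:5]=[CH:7]1`

`Clc1ccc([C:2]2=[CH:3][CH:8]=[CH:5][C@H:7]2[SiH3:1])cc1>>Clc1ccc([C@@:2]2([SiH3:1])[CH:7]=[CH:5][CH:8]=[CH:3]2)cc1`

Read from left to right, both reactions drawn here are of one class: each is a [1,5]-sigmatropic shift of a silyl group around a cyclopentadiene ring.

The single change between the two structures is the group on C2: a fluorine atom in the fluoro member, a 4-chlorophenyl ring in the 4-chlorophenyl member. The chlorine of that ring sits on the ring carbon opposite the one bonded to C2. Everything else is identical. Each reactant is a cyclopentadiene, a five-membered carbon ring running C2, C3, C8, C5, C7 and back to C2. The ring's double bonds are C2-C3 and C8-C5 as drawn. C7 is the ring carbon outside them; it carries one hydrogen and the silyl group, whose silicon is Si1. In both members Si1-C2 forms and Si1-C7 breaks in the same step. The varied group sits right on C2, the atom that gains a bond, and C2 is a direct ring neighbour of C7, the atom that loses one. Around the ring, C2-C3 drops to a single bond, C8-C5 drops to a single bond, C7-C5 rises to a double bond and C3-C8 rises to a double bond. Each product is again a cyclopentadiene, with C2 as the ring carbon outside the double bonds, carrying the silyl group and the varied group on one atom.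

All barriers here are electronic energies in the gas phase; either member's barrier starts from the reactant at its lowest located minimum; no lower barrier is named where the two lie within 1.0 kcal/mol; both levels use one set of geometries, optimised at B3LYP-D3(BJ)/def2-SVP.

The barriers at B3LYP/def2-SVP are 20.2 kcal/mol for the fluoro member and 17.8 kcal/mol for the 4-chlorophenyl member; the 4-chlorophenyl member's is the lower by 2.4 kcal/mol.

At B3LYP-D3(BJ)/def2-SVP one finds a barrier of 19.8 kcal/mol for the fluoro member and of 17.2 kcal/mol for the 4-chlorophenyl member, a gap of 2.6 kcal/mol with the 4-chlorophenyl member as the lower.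

The change from B3LYP/def2-SVP to B3LYP-D3(BJ)/def2-SVP moves the fluoro member's barrier by -0.4 kcal/mol and the 4-chlorophenyl member's by -0.6 kcal/mol; with its sign, as the 4-chlorophenyl member's barrier less the fluoro member's, the gap reads -2.4 kcal/mol and then -2.6 kcal/mol: a move of 0.2 kcal/mol.

Among 132 counted pairs that 107 reactions of the class form, a gap moves by 0.4 kcal/mol in the median where a barrier moves by 0.8 kcal/mol (sizes alone), and by 0.6 kcal/mol or less in eight pairs of ten; 102 of the pairs have a gap that is called at B3LYP/def2-SVP: at B3LYP-D3(BJ)/def2-SVP the order is kept in 94 of these, turned round in none and too close to call in 8; this pair is among those counted.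

Where a further pair of the class comes in, the estimate of the gap at B3LYP-D3(BJ)/def2-SVP is the gap at B3LYP/def2-SVP, to within 0.6 kcal/mol in eight cases of ten; the barriers themselves move at least twice as far: 0.8 kcal/mol in the median against 0.4 kcal/mol; these numbers are on the change of level alone, not on how true either level is.

The gap of this pair moves by 0.2 kcal/mol, which lies within the 0.6 kcal/mol that covers eight cases of ten; the 4-chlorophenyl member has the lower barrier at B3LYP/def2-SVP and at B3LYP-D3(BJ)/def2-SVP alike: the order holds.

How often such an estimate holds was counted on some computed cases of the class; for further cases it may hold less often.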